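The forecaster thought at first sight of a sigma-bond exchange across four centres, with no base or nucleophile at hand to divide the work. The drawn structures show what has to happen. In `O[CH3:1].[H]/N=[CH:3]/[N:4](N)N>>[H]/N=[CH:3]/[CH2:1]O.N[NH:4]N` the methyl carbon C1 of the alcohol gives up H1, and C1-H1 breaks. The amidine-type carbon C3 lets go of N4, the nitrogen that carries two amino groups, and N4-C3 breaks. C1-C3 forms as the new carbon-carbon bond, and H1-N4 forms on the departing nitrogen fragment. The imine double bond at C3 is drawn unchanged on both sides. For naming, partner A is `[CH3:1]O`, which bears C1 and H1, and partner B is `[H]/N=[CH:3]/[N:4](N)N`, which bears C3 and N4.

The forecaster reasoned that an exchange squeezed through so small a ring would be costly, since the hydrogen would sit between two centres with poor overlap. It reasoned that the hydroxyl group should weaken the carbon-hydrogen bond only a little. Two features were expected to ease the cost. The forecaster argued that the two amino groups on N4 would leave its bond to C3 weak and would make N4 a willing acceptor of the hydrogen. The forecaster pictured C3 as electrophilic, so that negative character growing on C1 could be passed into the imine double bond. The barrier was still expected to lie where uncatalysed exchanges of this kind on main-group centres would lie. The hydrogen was expected to stand about midway between C1 and N4, so that the new bond to nitrogen would still be stretched. The forecaster assumed that carbon-carbon bond making would trail, so that N4 would have to stay attached to C3 through an elongated but unbroken bond. Balanced making and breaking should then give a central transition state.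

The reacting atoms C1, H1, N4 and C3 form a ring of four atoms at the saddle point, and the path runs in one stage. The optimised saddle point has a single imaginary frequency of 1417i cm-1. The hydrogen comes up for inspection here: the structure shows C1-H1 measuring 1.64 Å at the transition state and H1-N4 measuring 1.16 Å. The forecast of 1.35 Å for H1-N4 was 0.19 Å too long. The bond from the leaving nitrogen to C3 starts with N4-C3 measuring 1.36 Å at the reactant end of the path, and the saddle point has N4-C3 measuring 1.52 Å at the transition state. On this bond, the forecast of 1.95 Å for N4-C3 was 0.43 Å too long. The carbon-carbon contact appears with C1-C3 measuring 2.25 Å.

The height of the saddle point is the next question, and barriers are counted from the complex of the two partners; unless something else is named they are given in electronic energy, in the gas phase, at ωB97M-V/def2-TZVP//B3LYP-D3(BJ)/def2-SVP. The computation yields a barrier of 84.5 kcal/mol in electronic energy above the complex of the two partners at ωB97M-V/def2-TZVP//B3LYP-D3(BJ)/def2-SVP in the gas phase. The blind forecast of 62.0 kcal/mol for the barrier in electronic energy above the complex of the two partners at ωB97M-V/def2-TZVP//B3LYP-D3(BJ)/def2-SVP in the gas phase was 22.5 kcal/mol too low.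

What remains is how far the four bonds have come, and here charges are IAO charges and bond orders are Wiberg bond orders in the IAO basis, at B3LYP-D3(BJ)/def2-SVP. On the side of the hydrogen, C1-H1 stands at 75% of its change in bond order at the transition state and H1-N4 stands at 61% of its change in bond order. On the side of the heavy atoms, C1-C3 stands at 33% of its change in bond order and N4-C3 stands at 31% of its change in bond order. In the calculation, on average the four forming and breaking bonds stand at 50% of their change in bond order. As to the position of the saddle point on the path, the blind forecast that the transition state would be central holds: the transition state is central.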